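Which groups sit at the atoms that react? The reaction as drawn is `O=c1o[cH:5][cH:6][cH:1][cH:9]1.C/[CH:8]=[CH:2]/C(F)(F)F>>C[C@@H:8]1[C@@H:5]2OC(=O)[C@@H:9]([CH:1]=[CH:6]2)[C@H:2]1C(F)(F)F`.

As drawn, from left to right, this step is a Diels-Alder reaction of a 2-pyrone with an alkene.

What does each reactant bring? The cyclic reactant has a ring oxygen, with a carbonyl group on the ring carbon beside that oxygen. C5 is the ring carbon bonded to the ring oxygen, and C9 is the ring carbon bonded to the carbonyl carbon. Each carries one hydrogen, and C6 and C1 run between them.

What stands on the alkene? C8 bears a methyl group and C2 bears a trifluoromethyl group, with one hydrogen on each carbon. The two groups stand on opposite sides of the double bond as drawn.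

Which bonds are new on the product side? C5-C8 forms, and C9-C2 forms. The two reactants have become one molecule.

Which bonds are gone? No bond breaks as drawn, but the pattern of double bonds changes. C2-C8 drops to a single bond. C6-C5 drops to a single bond, and so does C9-C1. C1-C6 rises to a double bond.

What has become of the ring oxygen and the carbonyl carbon? They now form a bridge of two atoms between C5 and C9, in a bicyclic product. C2, C5, C8 and C9 are stereocentres, each with its configuration drawn.

Both reaction energies are taken between the separate, relaxed molecules of the two sides, the reactant side's energy being taken off the product side's; a single level serves throughout, B3LYP-D3(BJ)/def2-SVP in the gas phase, for geometries and harmonic frequencies too; the class is one in which two molecules become one. The correction of this step is +4.7 kcal/mol: its reaction energy is -27.2 kcal/mol in electronic energy and -22.5 kcal/mol with zero-point energy. Every vibration keeps some energy even at absolute zero, its zero-point energy; where two molecules join, part of their translation and rotation turns into new vibrations, which add to the product side's zero-point energy. Whatever the class, over 22,029 computed steps in which two molecules become one, the largest with 28 non-hydrogen atoms, the middle one of the corrections is +4.5 kcal/mol; four in five stay between +3.4 kcal/mol and +5.6 kcal/mol; for a step whose class is not counted, that gives: electronic reaction energy plus 4.5 kcal/mol, margin 1.1 kcal/mol. That margin comes from the classes counted, most of them cycloadditions, and holds less often outside them. Within the class, over 317 counted steps, the correction has its median at +4.5 kcal/mol; +4.1 kcal/mol to +4.9 kcal/mol holds four of five; the step told here stands inside that range. The finer rule puts the reaction energy with zero-point energy of a further step of the class at its electronic reaction energy plus 4.5 kcal/mol, margin 0.4 kcal/mol, that range's farthest reach from its median; what the margin covers is the correction's spread, not the error of a reaction energy. Worked on this step, the rule by the count of molecules gives -22.7 kcal/mol; computed: -22.5 kcal/mol; 0.2 kcal/mol apart, inside the count's margin of 1.1 kcal/mol. The class's rule on this step: -27.2 kcal/mol plus 4.5 kcal/mol gives -22.7 kcal/mol, 0.2 kcal/mol from the computed -22.5 kcal/mol, inside the class's margin of 0.4 kcal/mol; of the two rules neither lands nearer.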